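Student: When somebody quotes "the barrier" of this cycloaddition, which number is meant?

Tutor: Start with the structures, `C=CC[N+:8](=[CH2:5])[O-:2]` and `O=C[CH:3]=[CH2:1]`. In the first molecule N8 carries a formal positive charge, an allyl group, the methylene carbon C5 and the negatively charged O2. In the second, C3 bears the aldehyde group and C1 is the terminal methylene carbon of the alkene. The product `C=CC[N:8]1[CH2:5][C@@H:3](C=O)[CH2:1][O:2]1` is a ring of five atoms as drawn. To get there, C5-C3 forms and O2-C1 forms, C5-N8 drops to a single bond, C3-C1 drops to a single bond, and the formal charges on N8 and O2 are gone.

Before any number, here is how a forecaster worked from these drawings alone. The forecaster reasoned that two pi bonds are traded for two sigma bonds and that the charge separation is quenched, so the step should release a good deal of energy. It reasoned that the aldehyde pulls electron density out of the alkene, so the alkene should take up density from its partner readily. The forecaster judged the first molecule to be unhindered, and it expected an easy climb.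

Now a convention is needed: barriers are counted from the separated molecules; unless something else is named they are given in electronic energy, in the gas phase, at ωB97M-V/def2-TZVP//B3LYP-D3(BJ)/def2-SVP. For the saddle point, exo with its ring of five reacting atoms and with the aldehyde's carbonyl group s-trans to the C3-C1 double bond, the calculation finds a barrier of 7.3 kcal/mol in electronic energy above the separated molecules at ωB97M-V/def2-TZVP//B3LYP-D3(BJ)/def2-SVP in the gas phase. On that height, the blind forecast of 11.5 kcal/mol for the barrier in electronic energy above the separated molecules at ωB97M-V/def2-TZVP//B3LYP-D3(BJ)/def2-SVP in the gas phase lies 4.2 kcal/mol over the calculated value. Across the whole step stands a reaction energy of -32.4 kcal/mol in electronic energy between the separate, relaxed molecules of the two sides at ωB97M-V/def2-TZVP//B3LYP-D3(BJ)/def2-SVP in the gas phase. The blind forecast of -32.0 kcal/mol for the reaction energy in electronic energy between the separate, relaxed molecules of the two sides at ωB97M-V/def2-TZVP//B3LYP-D3(BJ)/def2-SVP in the gas phase lies 0.4 kcal/mol over the calculated value and counts as a hit.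

The first thing that can be varied is the starting point of the count. The two molecules form a complex on their way to the saddle point, and from that zero the same saddle point has a barrier of 13.0 kcal/mol in electronic energy above the complex of the two partners at ωB97M-V/def2-TZVP//B3LYP-D3(BJ)/def2-SVP in the gas phase. At the geometry's own level, counted from the complex of the two partners the barrier in electronic energy at B3LYP-D3(BJ)/def2-SVP in the gas phase is 8.5 kcal/mol higher than counted from the separated molecules. The depth of the complex is no sharp number here: in a double-zeta basis close partners borrow each other's basis functions, and that lowers both the complex and the transition state by a few kcal/mol against the separated molecules.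

The second thing is the level of theory: keeping the structures of the saddle point and of the minima on both sides as B3LYP-D3(BJ)/def2-SVP gave them, the barrier in electronic energy above the separated molecules in the gas phase is 3.1 kcal/mol at B3LYP-D3(BJ)/def2-SVP, 2.3 kcal/mol at B3LYP-D3(BJ)/6-31G(d), 4.4 kcal/mol at PBE0-D3(BJ)/def2-TZVP, 8.9 kcal/mol at ωB97X-D/def2-TZVP and 7.3 kcal/mol at ωB97M-V/def2-TZVP. Against the geometry's own level, in electronic energy in the gas phase, the change from B3LYP-D3(BJ)/def2-SVP to B3LYP-D3(BJ)/6-31G(d)//B3LYP-D3(BJ)/def2-SVP moves the barrier, counted from the separated molecules, by 0.8 kcal/mol, which counts as about the same. Next, in electronic energy in the gas phase, the change from B3LYP-D3(BJ)/def2-SVP to PBE0-D3(BJ)/def2-TZVP//B3LYP-D3(BJ)/def2-SVP raises the barrier, counted from the separated molecules, by 1.3 kcal/mol. With the third functional, in electronic energy in the gas phase, the change from B3LYP-D3(BJ)/def2-SVP to ωB97X-D/def2-TZVP//B3LYP-D3(BJ)/def2-SVP raises the barrier, counted from the separated molecules, by 5.8 kcal/mol.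

The medium comes at the end. For the toluene model, going from the gas phase to the SMD (solvation model based on density) continuum model of toluene at B3LYP-D3(BJ)/def2-SVP, in electronic energy, moves the barrier, counted from the separated molecules, by 0.5 kcal/mol, which counts as about the same. For the acetonitrile model, going from the gas phase to a conductor-like polarizable continuum model of acetonitrile at B3LYP-D3(BJ)/def2-SVP, in electronic energy, raises the barrier, counted from the separated molecules, by 2.1 kcal/mol.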